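Two bonds have to break in `COC(=O)[C@@:6]12C[C@@H](Cl)[C@@H:2]([CH:1]=[CH:8]1)[O:5][C:4]2=O>>COC(=O)[C:6]1=[CH:8][CH:1]=[CH:2][C@H](Cl)C1.O=[C:4]=[O:5]`: C6-C4 and C2-O5. No pair of atoms is newly joined. In the reactant, C6 carries the ester group and C2 carries O5, and these two bridgeheads are linked by three two-atom bridges: the alkene C8-C1, the ester link C4-O5, and a methylene group attached to a chlorine-bearing carbon. On the product side, C4 and O5 have left as carbon dioxide, and O5-C4 rises to a double bond. In the remaining six-membered ring, C6-C8 and C1-C2 rise to double bonds, while C8-C1 drops to a single bond. The methylene group and the chlorine-bearing carbon stay in that ring.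

As drawn, from left to right, this step is a retro-Diels-Alder loss of carbon dioxide from the bicyclic adduct of a 2-pyrone and an alkene.

How high is the saddle point of this step, and how far does that number differ from level to level? What reaction energy goes with it at each level? The saddle point and the minima on both sides were optimised at B3LYP-D3(BJ)/def2-SVP, and every other level here is a single point on those structures. At the saddle point, the non-reacting carbonyl group on C6 is s-cis, with its oxygen on the same side of its bond to C6 as the forming double bond C6-C8.

The setting, unless another is named: electronic energy, B3LYP-D3(BJ)/def2-SVP, the gas phase; a barrier is measured from the reactant at its lowest located minimum. For the loss of carbon dioxide from the reactant, the calculation gives a 28.7 kcal/mol barrier at B3LYP-D3(BJ)/def2-SVP in the gas phase, in electronic energy, above the reactant at its lowest located minimum. The products come with a reaction energy of -11.1 kcal/mol at B3LYP-D3(BJ)/def2-SVP in the gas phase, in electronic energy, between the separate, relaxed molecules of the two sides.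

The next level keeps the basis set of the geometry's own level. What does B3LYP/def2-SVP give for the same saddle point? Its single point returns a 28.9 kcal/mol barrier at B3LYP/def2-SVP//B3LYP-D3(BJ)/def2-SVP in the gas phase, in electronic energy, above the reactant at its lowest located minimum. Set against B3LYP-D3(BJ)/def2-SVP, B3LYP/def2-SVP//B3LYP-D3(BJ)/def2-SVP moves the barrier, counted from the reactant at its lowest located minimum, by 0.2 kcal/mol, which counts as about the same, both in electronic energy in the gas phase. On the product side stands a reaction energy of -17.7 kcal/mol at B3LYP/def2-SVP//B3LYP-D3(BJ)/def2-SVP in the gas phase, in electronic energy, between the separate, relaxed molecules of the two sides.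

Two levels remain, and they share a basis set with each other. What comes from ωB97X-D/def2-TZVP? For the saddle point, the computed value is a 34.1 kcal/mol barrier at ωB97X-D/def2-TZVP//B3LYP-D3(BJ)/def2-SVP in the gas phase, in electronic energy, above the reactant at its lowest located minimum. Set against B3LYP-D3(BJ)/def2-SVP, ωB97X-D/def2-TZVP//B3LYP-D3(BJ)/def2-SVP raises the barrier, counted from the reactant at its lowest located minimum, by 5.4 kcal/mol, both in electronic energy in the gas phase. The products at this stage of the comparison carry a reaction energy of -13.6 kcal/mol at ωB97X-D/def2-TZVP//B3LYP-D3(BJ)/def2-SVP in the gas phase, in electronic energy, between the separate, relaxed molecules of the two sides.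

One level remains, and a single point on the saddle point yields a 36.0 kcal/mol barrier at ωB97M-V/def2-TZVP//B3LYP-D3(BJ)/def2-SVP in the gas phase, in electronic energy, above the reactant at its lowest located minimum. Set against B3LYP-D3(BJ)/def2-SVP, ωB97M-V/def2-TZVP//B3LYP-D3(BJ)/def2-SVP raises the barrier, counted from the reactant at its lowest located minimum, by 7.3 kcal/mol, both in electronic energy in the gas phase. For the products, the same single-point treatment brings a reaction energy of -8.0 kcal/mol at ωB97M-V/def2-TZVP//B3LYP-D3(BJ)/def2-SVP in the gas phase, in electronic energy, between the separate, relaxed molecules of the two sides.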